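`C/[C:2]([C:7](N)=[O:1])=[CH:3]\O`

One bond has to be made in this step: C3-O1 forms, joining the carbonyl oxygen of the amide group to the carbon that bears the hydroxyl group. No bond is broken outright. Three bonds of the chain between these two atoms change their order as drawn. C7-O1 drops to a single bond, C7-C2 rises to a double bond, and C2-C3 drops to a single bond.

What do the two structures look like? The reactant is the open chain `C/[C:2]([C:7](N)=[O:1])=[CH:3]\O`, in which C2 carries a methyl group and the amide carbon C7, and is doubly bonded to C3. The product is `C[C:2]1=[C:7](N)[O:1][CH:3]1O`, where O1, C7, C2 and C3 are joined in a closed ring, with the amino group still on C7 and the hydroxyl group still on C3.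

What shape does the saddle point have? The reacting atoms form a ring of four atoms there: O1, C7, C2 and C3.

How are the energies counted? For everything below, the level is B3LYP-D3(BJ)/def2-SVP in the gas phase and the energies are given in electronic energy, unless something else is named; a barrier is counted from the minimum at the reactant end of the path. The saddle point and the minima on both sides were optimised at that level, and every other level is a single point on those geometries.

How high is the climb from the open chain to the saddle point, and what does each of the other levels make of it? Taking the levels one after another, with the saddle point and the minima on both sides kept as optimised at B3LYP-D3(BJ)/def2-SVP, the barrier in electronic energy above the minimum at the reactant end of the path in the gas phase comes to 45.4 kcal/mol at B3LYP-D3(BJ)/def2-SVP, 44.7 kcal/mol at B3LYP/def2-SVP, 46.8 kcal/mol at M06-2X/def2-TZVP and 44.2 kcal/mol at ωB97M-V/def2-TZVP.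

What does the ring closure cost between the two minima? At the geometry's own level the calculation gives a reaction energy in electronic energy between the minima at the two ends of the path at B3LYP-D3(BJ)/def2-SVP in the gas phase that comes to 37.2 kcal/mol. Next in the order of levels the calculation gives a reaction energy in electronic energy between the minima at the two ends of the path at B3LYP/def2-SVP//B3LYP-D3(BJ)/def2-SVP in the gas phase that comes to 36.0 kcal/mol. The third level yields a reaction energy in electronic energy between the minima at the two ends of the path at M06-2X/def2-TZVP//B3LYP-D3(BJ)/def2-SVP in the gas phase that comes to 33.3 kcal/mol. The fourth yields a reaction energy in electronic energy between the minima at the two ends of the path at ωB97M-V/def2-TZVP//B3LYP-D3(BJ)/def2-SVP in the gas phase that comes to 33.0 kcal/mol.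

How much does the barrier move when the level is changed? Beginning with the level that keeps the basis set of the geometry, set against B3LYP-D3(BJ)/def2-SVP, B3LYP/def2-SVP//B3LYP-D3(BJ)/def2-SVP moves the barrier, counted from the minimum at the reactant end of the path, by 0.7 kcal/mol, which counts as about the same, both in electronic energy in the gas phase. Which way does the next level go? In the calculation, set against B3LYP-D3(BJ)/def2-SVP, M06-2X/def2-TZVP//B3LYP-D3(BJ)/def2-SVP raises the barrier, counted from the minimum at the reactant end of the path, by 1.3 kcal/mol, both in electronic energy in the gas phase. And the remaining one? Here, set against B3LYP-D3(BJ)/def2-SVP, ωB97M-V/def2-TZVP//B3LYP-D3(BJ)/def2-SVP lowers the barrier, counted from the minimum at the reactant end of the path, by 1.2 kcal/mol, both in electronic energy in the gas phase.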